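`C[S@:4](=O)[O:6][CH2:1][C:9]#[C:2]c1ccccc1`

Right, the frame first. Both reactions keep the same core: a methyl group on S4, one double-bonded oxygen on S4, O6 linking S4 to the methylene C1, then C9 and C2 joined by a triple bond, and an aryl ring on C2. I write out both. The phenyl member is `C[S@:4](=O)[O:6][CH2:1][C:9]#[C:2]c1ccccc1>>C[S@:4](=O)(=[O:6])[C:2](c1ccccc1)=[C:9]=[CH2:1]`. The 4-acetylphenyl member is `CC(=O)c1ccc([C:2]#[C:9][CH2:1][O:6][S@@:4](C)=O)cc1>>CC(=O)c1ccc([C:2](=[C:9]=[CH2:1])[S@:4](C)(=O)=[O:6])cc1`.

I read the bonds off the drawings. C2-S4 forms. C1-O6 breaks. O6 stays on S4, and the sulfur ends with two double-bonded oxygens. C2, C9 and C1 end as a chain of two double bonds. At the transition state the reacting atoms form a ring of five atoms.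

Now the one thing that differs. The 4-acetylphenyl member carries an acetyl group at the para position of the aryl ring. That group sits on no atom that gains or loses a bond, and on no neighbour of one. It stands across the ring from the link to C2. Two questions are open. Does a group out there reach the barrier at all? Does it reach the transition state?

I need a common footing for the energies: energies are given in electronic energy at ωB97M-V/def2-TZVP//B3LYP-D3(BJ)/def2-SVP in the gas phase, unless something else is named, and a barrier is counted from the reactant at its lowest located minimum. Now the barrier. From the phenyl member to the 4-acetylphenyl member the barrier in electronic energy above the reactant at its lowest located minimum at ωB97M-V/def2-TZVP//B3LYP-D3(BJ)/def2-SVP in the gas phase goes down by 1.5 kcal/mol, from 28.6 kcal/mol to 27.1 kcal/mol.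

I note that and turn to the transition states. The aryl ring stands on C2. The bond to ask about next is C2-S4, then C1-O6 at the other end of the ring of atoms. How far has each one come, and how long is each? For bond changes I use one convention: the bond orders are of Wiberg's kind, in the IAO basis, at B3LYP-D3(BJ)/def2-SVP. Side by side, the two members are about the same in the C2-S4 distance, the C1-O6 distance, the share of its change in bond order that C2-S4 has made and the share of its change in bond order that C1-O6 has made, all at the transition state. I take that as the finding.

Now each member alone. Which bond is further along? In the parent, at the transition state of the phenyl member, C2-S4 is further along than C1-O6. With the acetyl group in place, at the transition state of the 4-acetylphenyl member, C2-S4 is further along than C1-O6.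

Where on the path does each saddle point stand? In the calculation, the transition state is central in both members.

Where does the step end? I compare the two products against their reactants. The reaction energy in electronic energy between the separate, relaxed molecules of the two sides at ωB97M-V/def2-TZVP//B3LYP-D3(BJ)/def2-SVP in the gas phase for the phenyl member, -10.9 kcal/mol, is higher than that for the 4-acetylphenyl member, -12.0 kcal/mol.

Last, I go back to the barriers, this time from the level of the geometries. The barrier in electronic energy above the reactant at its lowest located minimum at B3LYP-D3(BJ)/def2-SVP in the gas phase for the phenyl member, 34.0 kcal/mol, and that for the 4-acetylphenyl member, 33.5 kcal/mol, are about the same.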